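Here are the bonds to make and the bonds to give up, by their labels, in `C=CC[N+:5](=[CH2:7])[O-:3].C/[CH:2]=[CH:1]/C>>C=CC[N:5]1[CH2:7][C@@H:2](C)[C@H:1](C)[O:3]1`. C7-C2 forms and O3-C1 forms, C7-N5 drops to a single bond and C2-C1 drops to a single bond. Nothing is cut outright. N5-O3 is drawn as a single bond on both sides of the arrow.

Now I look at what goes into the flask. The first partner, `C=CC[N+:5](=[CH2:7])[O-:3]`, is a nitrone: C7 is a methylene end double-bonded to N5, N5 bears the formal plus charge and an allyl group, and O3 bears the formal minus charge. The second partner, `C/[CH:2]=[CH:1]/C`, is a trans alkene of four carbons, with a methyl group on C2 and a methyl group on C1. The two ends of this alkene are alike as drawn, each a carbon with a hydrogen and a methyl group, so there is one way to connect the atoms. The allyl group keeps its own double bond as drawn and stays a bystander.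

Counting atoms is quick: every atom of both partners ends up in the product, with nothing lost. That product, `C=CC[N:5]1[CH2:7][C@@H:2](C)[C@H:1](C)[O:3]1`, is a ring of five atoms, running N5, C7, C2, C1, O3 and back to N5. It still has the allyl group on N5, it has a methyl group on C2 and on C1, and both of those carbons are stereocentres. The formal charges of the first partner are gone from the drawing. At the saddle point the reacting atoms form a ring of five atoms.

No structure was relaxed in a solvent: each number there rests on single points at the gas-phase geometries and is set against the gas phase; energies are electronic, at B3LYP-D3(BJ)/def2-SVP, the barrier counted from the complex of the two partners; 0.5 kcal/mol or less counts as about the same. The calculation finds a barrier of 14.3 kcal/mol in the gas phase for this step. For acetonitrile, the conductor-like model raises the barrier by 1.4 kcal/mol; SMD raises it by 1.2 kcal/mol. O3 and C1 are the two ends of the new carbon-oxygen bond. For toluene, the conductor-like model raises the barrier by 0.8 kcal/mol; SMD raises it by 0.7 kcal/mol. Acetonitrile leaves the barrier 0.6 kcal/mol above where toluene leaves it, both in the conductor-like model. By charge is meant the IAO charge. The labelled atoms, as drawn, are the alkene carbons C1 and C2, the oxygen O3, the nitrogen N5 and the methylene carbon C7: at them C7-C2 forms, O3-C1 forms, C7-N5 drops to a single bond and C2-C1 drops to a single bond. The labelled atoms bear 0.28 e less charge, whatever its sign, at the transition state than at the reactant end of the path. Of every 100 steps computed alike whose labelled atoms bear over 0.10 e less charge, signs aside, at the transition state, acetonitrile in the conductor-like model lowers the barrier in 31, leaves it about the same in 36 and raises it in 33: this step is one of the 33 with the higher barrier; in SMD acetonitrile raises this step's barrier.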